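Which bonds have to be made and broken, and between which atoms, in the step `C[CH:9](C)[O:6][NH:4]CO>>C[CH:9](C)[N@H+:4](CO)[O-:6]`? The class of this step gathers steps that start from one molecule, drawn from two public data sets and recomputed at one level, in each of which, as here, a carbon-nitrogen bond forms and a carbon-oxygen bond breaks. Membership goes by the changing bonds and by which of them share an atom, not by what else the molecule bears; the largest member has 10 non-hydrogen atoms.

The bond to be made is C9-N4 and the bond to be broken is C9-O6, and both of them lie at the one carbon C9. The reactant is a neutral open chain of seven non-hydrogen atoms, with no ring and no formal charge. C9 is the central carbon of an isopropyl group: it bears two methyl groups and one hydrogen, and its fourth bond goes to O6. O6 carries no hydrogen and has two neighbours, C9 and N4. N4 bears one hydrogen and a hydroxymethyl group besides O6. O6 and N4 are directly bonded, so the isopropyl group changes its partner between two adjacent atoms of the chain. In the product, C9 is bonded to N4, which now carries a formal positive charge, while O6 has N4 as its sole neighbour and carries a formal negative charge. N4, with four different substituents, is drawn as a stereocentre of one configuration.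

The two barriers told here count from the minimum at the reactant end of the path; in this class one molecule passes through the saddle point; all at B3LYP-D3(BJ)/def2-SVP in the gas phase, the geometries and harmonic frequencies too. At absolute zero the vibrations still hold energy, the zero-point energy; its change up to the saddle point corrects the electronic barrier. A correction of -2.0 kcal/mol leads from this step's barrier of 73.7 kcal/mol in electronic energy to 71.7 kcal/mol with zero-point energy. Over 111 counted steps of the class: a median correction of -1.9 kcal/mol, -2.2 kcal/mol to -1.4 kcal/mol for four in five; this step's correction lies inside that range. On a further step of the class take 1.9 kcal/mol off the electronic barrier and keep a margin of 0.5 kcal/mol: that held in at least four of five counted steps. 73.7 kcal/mol less 1.9 kcal/mol leaves 71.8 kcal/mol; computed: 71.7 kcal/mol; the gap, 0.1 kcal/mol, lies inside the margin.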